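`C[N@@+:6](c1cccc(C#N)c1)([CH2:3][C:5]#[CH:9])[O-:2]`

Start at the nitrogen: N6 in `C[N@@+:6](c1cccc(C#N)c1)([CH2:3][C:5]#[CH:9])[O-:2]` carries four different groups, namely a methyl group, an aryl ring with a cyano group meta to the nitrogen, the oxygen O2 and the methylene carbon C3. The reaction as drawn is `C[N@@+:6](c1cccc(C#N)c1)([CH2:3][C:5]#[CH:9])[O-:2]>>C[N:6](c1cccc(C#N)c1)[O:2][CH:9]=[C:5]=[CH2:3]`. As drawn, from left to right, this step is a [2,3] shift of propargylamine N-oxides to O-allenyl hydroxylamines.

On the left stands an amine oxide with two formal charges, plus on N6 and minus on O2. C3 carries two hydrogens and links N6 to the alkyne carbon C5, and C5 is triple-bonded to the terminal carbon C9, which carries one hydrogen. On the right stands an O-allenyl hydroxylamine, `C[N:6](c1cccc(C#N)c1)[O:2][CH:9]=[C:5]=[CH2:3]`, with no formal charge on N6 or O2. N6 has three groups here, and O2 links it to C9. The carbons C9, C5 and C3 form an allene, with one hydrogen on C9 and a methylene end at C3. C9-O2 is the new bond, and C3-N6 is lost. C5-C3, single on the left, rises to a double bond. C9-C5 is triple on the left and double on the right. The oxygen is bonded at C9, the opposite end of the three-carbon chain from C3, where the nitrogen was attached.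

All energies are electronic energies in the gas phase; by reaction energy is meant the difference between the reactant and the product, each at its lowest located minimum; both levels are run on one set of geometries, from B3LYP-D3(BJ)/def2-SVP. This step's reaction energy is -29.8 kcal/mol at B3LYP/def2-SVP and -26.6 kcal/mol at B3LYP-D3(BJ)/def2-SVP, a shift of +3.2 kcal/mol. In this class, with 36 steps counted, the shift has a median of +2.6 kcal/mol, eight of ten from +0.5 kcal/mol to +3.1 kcal/mol; this step is among those counted and lies over that span. With a further step of this class in hand, the class's rule gives that step's reaction energy at B3LYP-D3(BJ)/def2-SVP as the one at B3LYP/def2-SVP plus 2.6 kcal/mol, allowing 2.1 kcal/mol (how far that span reaches from its median); such a margin covers the move from one level to the other and says nothing of the error left at the second; 2.1 kcal/mol of margin on a median of 2.6 kcal/mol is more than half: what carries to a further step is the direction of the shift more than its size. On this step: -29.8 kcal/mol plus 2.6 kcal/mol gives -27.2 kcal/mol; the calculation at B3LYP-D3(BJ)/def2-SVP has -26.6 kcal/mol; the two values lie 0.6 kcal/mol apart, inside the margin; if the 2.6 kcal/mol is left out, the gap comes to 3.2 kcal/mol; since the margin is the span's longer side, a step beyond the end nearer the median can still lie inside it. For steps of this kind the more reliable ωB97M-V/def2-TZVP puts the reaction energy about 6 kcal/mol higher than B3LYP-D3(BJ)/def2-SVP does, which would make it about -21 kcal/mol for this step.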